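The one bond to be broken in `Br[C@@H:2]1[CH2:7][CH:1]=[N:4]1>>Br/[CH:2]=[N:4]/[CH:1]=[CH2:7]` is C7-C2, and no bond has to be made between atoms that start apart. The other changes are changes of order between atoms already joined: C7-C1, N4-C2 and C1-N4. The reactant `Br[C@@H:2]1[CH2:7][CH:1]=[N:4]1` is a four-membered ring of C2, C7, C1 and N4. C2 carries the bromine and one hydrogen, is joined by single bonds to C7 and to N4, and is a stereocentre. C7 is a methylene group between C2 and C1. C1 carries one hydrogen and is doubly bonded to N4. The product `[CH2:7]=[CH:1]/[N:4]=[CH:2]/Br` is an open chain with the atoms in the sequence bromine, C2, N4, C1, C7: C2 and N4 are doubly bonded, N4 and C1 singly, C1 and C7 doubly. Each carbon keeps the hydrogens it has in the reactant, so no hydrogen moves, and the bromine stays on C2. Cutting C7-C2 opens the ring and leaves C2 and C7 each one bond short. The double bond between C1 and N4 supplies the rest: C1-N4 drops to a single bond, C7-C1 rises to a double bond, and N4-C2 rises to a double bond. Counted in electron pairs, two pairs are on the move: the pair of C7-C2 and the second pair of C1-N4, and they end as the second pairs of C7-C1 and N4-C2. The stereocentre at C2 is gone in the product, where the bromine and C1 stand on opposite sides of the double bond between C2 and N4. One molecule goes in and one molecule comes out, with the same atoms. How high is the saddle point between ring and chain?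

Energies are electronic, at B3LYP-D3(BJ)/def2-SVP; the barrier is counted from the minimum at the reactant end of the path; each number in a solvent rests on single points at the gas-phase geometries and is set against the gas phase; 0.5 kcal/mol or less counts as about the same. The calculation finds a barrier of 29.4 kcal/mol in the gas phase for this ring opening. The conductor-like model raises the barrier by 1.1 kcal/mol in acetonitrile and raises it by 0.6 kcal/mol in toluene. SMD raises the barrier by 2.2 kcal/mol in acetonitrile and raises it by 1.5 kcal/mol in toluene. Between the conductor-like model and SMD the barrier differs most for acetonitrile: by 1.1 kcal/mol, SMD's being the higher. By charge is meant the IAO charge. As drawn, the labelled atoms are the ring carbons C2, C7 and C1 and the ring nitrogen N4 of the reactant; at them C7-C2 breaks, C7-C1 and N4-C2 each rise to a double bond, and C1-N4 drops to a single bond. At the transition state the labelled atoms bear about as much charge, signs aside, as at the reactant end of the path. Take 100 steps computed alike whose labelled atoms bear about as much charge, signs aside, at the transition state: acetonitrile in the conductor-like model lowers the barrier in 51 of them, leaves it about the same in 33 and raises it in 16; this step is among the 16 with the higher barrier; in SMD acetonitrile raises this step's barrier.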